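Which bonds change in the step `C(N(c1c(ccc(C)[c:7]1)F)C(c1cccc2cc(ccc12)-c1c2c(ccc1)[nH]nc2N)=O)[CH:3]=[CH2:5]>>[nH]1nc(N)c2c1cccc2-c1ccc2c(cccc2C(N2c3c(ccc([c:7]3[C@H:3]([CH2:5])C2)C)F)=O)c1`, how long are they at the saddle point, and what is the barrier?

C3-C7 has to form, and C5-C3 becomes single; no bond is drawn as breaking. C7 is the ring carbon that bears the radical site in the reactant. Its two neighbours in the ring are the carbon with the methyl group and the carbon with the nitrogen, and fluorine sits on the other neighbour of that nitrogen-bearing carbon. The nitrogen carries the aryl ring, the allyl group through its methylene carbon, and a naphthalene carbonyl group with an aminoindazole on the naphthalene. C3 is the inner alkene carbon of the allyl group, and C5 is its terminal carbon. In the product, C3 bears C5 as a methylene group with the radical site. As drawn, the step is an attack of an aryl radical on an allyl group that makes a five-membered ring.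

How close are C3 and C7 at the transition state, and how much has C5-C3 changed there? The allyl double bond has C5-C3 of length 1.32 Å at the start of the path. The calculation returns C3-C7 measuring 2.29 Å at the saddle point, alongside C5-C3 measuring 1.35 Å in the transition state. The new ring has C3-C7 measuring 1.53 Å at the path's end, alongside C5-C3 measuring 1.48 Å at the end of the path.

How high is the barrier, and where does the step finish? For the energies, the zero is the minimum at the start of the path, with gas-phase free energy (298 K and 1 atm, low modes treated after Grimme). Both energies and geometries were taken from a neural network potential, OrbMol v2. The step has a barrier of 4.0 kcal/mol. Its balance is a -30.8 kcal/mol reaction energy, from the first minimum to the last. A single starting conformer stands behind the barrier. The potential was built to copy ωB97M-V with def2-TZVPD.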